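As drawn, a methoxymethyl group sits on the nitrogen of one molecule and a cyclopropyl group on the carbon of the other: `COC[NH2+:9][BH3-:5].C/[N:1]=[CH:6]/C1CC1>>COC[NH:9][BH2:5].C[NH:1][CH2:6]C1CC1`. As drawn, from left to right, this step is a transfer of two hydrogens from an amine borane to an imine. In the amine borane, N9 carries the methoxymethyl group, H9, a second hydrogen and B5, and bears a formal plus charge. B5 carries H5 and two further hydrogens and bears a formal minus charge. In the imine, N1 carries a methyl group and is joined by a double bond to C6, which carries the cyclopropyl group and one hydrogen. The hydrogen H9 on nitrogen goes to the nitrogen of the imine, and the hydrogen H5 on boron goes to its carbon. H9-N9 and B5-H5 break; H9-N1 and H5-C6 form. C6-N1 drops to a single bond. The products are the amine `C[NH:1][CH2:6]C1CC1`, with a hydrogen now on N1 and a second one on C6, and `[BH2:5][NH:9]COC`, where N9 now bears one hydrogen and B5 two, with no formal charge on either. B3LYP-D3(BJ)/def2-SVP for energies, geometries and harmonic frequencies alike, ideal gases at 298.15 K and 1 atm each; in this class two molecules meet at the saddle point, and barriers count from the separated molecules. A Gibbs free energy of activation adds to the electronic barrier the changes in zero-point energy, thermal enthalpy and, times minus the temperature, entropy. This step's correction, +10.5 kcal/mol, is the barrier in free energy, 18.0 kcal/mol, less the electronic barrier, 7.5 kcal/mol. Taken alone the entropy term amounts to +13.0 kcal/mol; joining two freely moving molecules into one unit at the saddle point trades translation and rotation for vibration. +10.4 kcal/mol is the median correction over 122 of the class's steps, and +9.2 kcal/mol to +11.7 kcal/mol holds four in five of them; the step told here lies inside that range. With 10.4 kcal/mol added, the electronic barrier met the barrier in free energy within 1.3 kcal/mol in at least four of five counted steps; the same serves for a further step of the class. For this step the sum is 17.9 kcal/mol, the computed barrier 18.0 kcal/mol: a gap of 0.1 kcal/mol, inside the margin.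

How often such an estimate holds was counted on some computed cases of the class; for further cases it may hold less often.

With the geometries unchanged, a better level, ωB97M-V/def2-TZVP, gives this step an electronic barrier of 15.1 kcal/mol.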